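The bonds to be made and broken can be read from the drawn reaction `C[C:9](=[CH2:1])[CH-:3][N+:2](C1CCC1)=[CH2:7]>>C[C:9]1=[CH:3][N:2](C2CCC2)[CH2:7][CH2:1]1`. One bond forms, C7-C1, and the drawing shows none that breaks. In the same step, C9-C1 drops to a single bond, N2-C7 drops to a single bond, and C3-C9 rises to a double bond. The atoms C1, C9, C3, N2 and C7 make up an open chain of five, and C1 and C7 stand at its two ends, so a five-membered ring closes. The cyclobutyl group stays on N2 and the methyl group stays on C9. The formal charges, positive on N2 and negative on C3, are gone in the neutral product.

As drawn, from left to right, this step is a 1,5-electrocyclisation of a C-vinyl azomethine ylide.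

The saddle point and the minima on both sides were optimised at B3LYP-D3(BJ)/def2-SVP, in the gas phase. Every other level here is a single point on those geometries. How high is the barrier to this ring closure, and how far does that number differ from level to level? What is the reaction energy at each level? The setting, unless another is named: electronic energy, B3LYP-D3(BJ)/def2-SVP, the gas phase, with a barrier measured from the reactant at its lowest located minimum.

Now the shifts, one level at a time. The first single point keeps the basis set: with B3LYP-D3(BJ)/def2-SVP as the reference, B3LYP/def2-SVP//B3LYP-D3(BJ)/def2-SVP moves the barrier, counted from the reactant at its lowest located minimum, by no more than 0.2 kcal/mol, in electronic energy in the gas phase: the two values count as about the same. Next, the basis set changes: with B3LYP-D3(BJ)/def2-SVP as the reference, B3LYP-D3(BJ)/def2-TZVP//B3LYP-D3(BJ)/def2-SVP moves the barrier, counted from the reactant at its lowest located minimum, by no more than 1.0 kcal/mol, in electronic energy in the gas phase: the two values count as about the same. A new functional and a new basis set come together in the third level: with B3LYP-D3(BJ)/def2-SVP as the reference, M06-2X/6-311+G(d,p)//B3LYP-D3(BJ)/def2-SVP gives a barrier, counted from the reactant at its lowest located minimum, that is 1.1 kcal/mol higher, in electronic energy in the gas phase. Two further levels remain. For the first of them, from B3LYP-D3(BJ)/def2-SVP to ωB97M-V/def2-TZVP//B3LYP-D3(BJ)/def2-SVP the barrier, counted from the reactant at its lowest located minimum, moves by 0.0 kcal/mol: the two values count as about the same; both barriers are in electronic energy in the gas phase. For the second, with B3LYP-D3(BJ)/def2-SVP as the reference, ωB97X-D/def2-SVP//B3LYP-D3(BJ)/def2-SVP moves the barrier, counted from the reactant at its lowest located minimum, by no more than 0.2 kcal/mol, in electronic energy in the gas phase: the two values count as about the same.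

Now the barriers themselves, level by level. Keeping the structures of the saddle point and of the minima on both sides as B3LYP-D3(BJ)/def2-SVP gave them, the barrier in electronic energy above the reactant at its lowest located minimum in the gas phase is 10.1 kcal/mol at B3LYP-D3(BJ)/def2-SVP, 10.3 kcal/mol at B3LYP/def2-SVP, 11.1 kcal/mol at B3LYP-D3(BJ)/def2-TZVP, 11.2 kcal/mol at M06-2X/6-311+G(d,p), 10.1 kcal/mol at ωB97M-V/def2-TZVP and 9.9 kcal/mol at ωB97X-D/def2-SVP.

The reaction energies remain, beginning at the geometry's own level and then in the same order of levels. The ring closure comes with a reaction energy that comes to -39.3 kcal/mol between the reactant and the product, each at its lowest located minimum, in electronic energy at B3LYP-D3(BJ)/def2-SVP in the gas phase. The opening single point gives a reaction energy that comes to -39.5 kcal/mol between the reactant and the product, each at its lowest located minimum, in electronic energy at B3LYP/def2-SVP//B3LYP-D3(BJ)/def2-SVP in the gas phase. Next stands a reaction energy that comes to -36.1 kcal/mol between the reactant and the product, each at its lowest located minimum, in electronic energy at B3LYP-D3(BJ)/def2-TZVP//B3LYP-D3(BJ)/def2-SVP in the gas phase. The third single point gives a reaction energy that comes to -42.1 kcal/mol between the reactant and the product, each at its lowest located minimum, in electronic energy at M06-2X/6-311+G(d,p)//B3LYP-D3(BJ)/def2-SVP in the gas phase. The fourth brings a reaction energy that comes to -44.8 kcal/mol between the reactant and the product, each at its lowest located minimum, in electronic energy at ωB97M-V/def2-TZVP//B3LYP-D3(BJ)/def2-SVP in the gas phase. The list closes with a reaction energy that comes to -47.0 kcal/mol between the reactant and the product, each at its lowest located minimum, in electronic energy at ωB97X-D/def2-SVP//B3LYP-D3(BJ)/def2-SVP in the gas phase.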